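I look at the structures before anything else. The step is drawn as `[CH:7]#[N+:9][CH2-:1].C[C:3]#[C:2]c1ccccn1>>C[C:3]1=[C:2](c2ccccn2)[CH2:1][N:9]=[CH:7]1`. C1 is a methylene end with a negative formal charge, and it sits on N9, which carries the positive formal charge. C7 bears one hydrogen and also sits on N9. On the alkyne, C3 bears a methyl group. C2 bears the pyridine ring, joined through the ring carbon next to the ring nitrogen. C7-C3 forms. C1-C2 forms in the same step. The product holds a new five-membered ring, and the pyridine ring stays as drawn.

The step drawn here, read from left to right, is a 1,3-dipolar cycloaddition of a nitrile ylide to an alkyne.

Now my questions. How high is the barrier? And which number do I mean by that, with one saddle point and several ways to count it? I fix my convention: unless something else is named, an energy here is an electronic energy at ωB97M-V/def2-TZVP on geometries from B3LYP-D3(BJ)/def2-SVP in the gas phase, and a barrier is counted from the separated molecules. I start with the bare electronic energy, and the calculation gives an 8.2 kcal/mol barrier in electronic energy above the separated molecules at ωB97M-V/def2-TZVP//B3LYP-D3(BJ)/def2-SVP in the gas phase.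

I take the kinds of energy one at a time. With zero-point energy, I write down a 9.5 kcal/mol barrier in electronic energy with zero-point energy above the separated molecules at ωB97M-V/def2-TZVP//B3LYP-D3(BJ)/def2-SVP in the gas phase. Enthalpy is next, and here I find an 8.8 kcal/mol barrier in enthalpy above the separated molecules at ωB97M-V/def2-TZVP//B3LYP-D3(BJ)/def2-SVP in the gas phase.

Then I turn to free energy. The free energy of activation is the gap in free energy between the saddle point and the starting state, and rate theory takes it as the quantity behind the rate constant. The harmonic treatment yields a 22.5 kcal/mol barrier in free energy (harmonic, 1 atm) above the separated molecules at ωB97M-V/def2-TZVP//B3LYP-D3(BJ)/def2-SVP in the gas phase. What does the treatment of low modes do? Grimme's treatment brings me to a 22.2 kcal/mol barrier in free energy (low modes after Grimme, 1 atm) above the separated molecules at ωB97M-V/def2-TZVP//B3LYP-D3(BJ)/def2-SVP in the gas phase. And the standard state? The harmonic treatment at the other standard state comes to a 20.6 kcal/mol barrier in free energy (harmonic, 1 M) above the separated molecules at ωB97M-V/def2-TZVP//B3LYP-D3(BJ)/def2-SVP in the gas phase. Grimme's treatment at that standard state comes to a 20.3 kcal/mol barrier in free energy (low modes after Grimme, 1 M) above the separated molecules at ωB97M-V/def2-TZVP//B3LYP-D3(BJ)/def2-SVP in the gas phase.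

Up to here every count starts at the separated molecules. Where else can a count start? The two partners also form a complex, the minimum at the reactant end of the path. From that complex I note a 14.0 kcal/mol barrier in electronic energy above the complex of the two partners at ωB97M-V/def2-TZVP//B3LYP-D3(BJ)/def2-SVP in the gas phase. In free energy the same zero carries a 16.3 kcal/mol barrier in free energy (harmonic, 1 M) above the complex of the two partners at ωB97M-V/def2-TZVP//B3LYP-D3(BJ)/def2-SVP in the gas phase.

How far apart do the two zeros lie on the geometry level? Counted from the complex of the two partners the barrier in electronic energy at B3LYP-D3(BJ)/def2-SVP in the gas phase is 8.3 kcal/mol higher than counted from the separated molecules. Keep basis-set superposition in mind: with a double-zeta basis, partners that sit close use each other's basis functions, so the complex and the saddle point both come out a few kcal/mol too low relative to the separated molecules.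

Where does the step lead? The step shows a reaction energy of -84.8 kcal/mol in electronic energy between the minima at the two ends of the path at B3LYP-D3(BJ)/def2-SVP in the gas phase. The step also has a reaction energy of -89.7 kcal/mol in electronic energy between the minima at the two ends of the path at ωB97M-V/def2-TZVP//B3LYP-D3(BJ)/def2-SVP in the gas phase.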